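`COC(OC)[C@H:1]([CH:2]=[CH2:8])[N+:4](C)(C)[O-:9]>>COC(OC)/[CH:1]=[CH:2]/[CH2:8][O:9][N:4](C)C`

`C[N+:4](C)([C@@H:1](C1CCC1)[CH:2]=[CH2:8])[O-:9]>>C[N:4](C)[O:9][CH2:8]/[CH:2]=[CH:1]/C1CCC1`

As drawn, from left to right, either reaction is a [2,3]-Meisenheimer rearrangement of an allylic amine oxide.

Both reactions start from the same core. N4 is formally positive and bears two methyl groups, the formally negative oxygen O9 and the carbon C1. C1 carries one hydrogen and is bonded to C2, and C2 is doubly bonded to the terminal methylene carbon C8. In the dimethoxymethyl member and the cyclobutyl member alike, the new bond C8-O9 forms and C1-N4 breaks, while C2-C1 rises to a double bond and C8-C2 drops to a single bond. The bond between the nitrogen and the oxygen is drawn on both sides of each reaction. The one group that differs sits directly on C1, an atom that loses a bond. In the dimethoxymethyl member this group is a single carbon bearing two methoxy groups and one hydrogen. In the cyclobutyl member it is a saturated ring of four carbon atoms, attached through one ring carbon. Each product is neutral: a dimethylamino nitrogen N4 is bonded to O9, O9 is bonded to the methylene carbon C8, and a trans double bond joins C2 and C1, with the varied group still on C1.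

The two barriers have the same kind of zero: the reactant at its lowest located minimum; every barrier below is computed at B3LYP-D3(BJ)/def2-SVP in the gas phase; both kinds of energy rest on the geometries computed at B3LYP-D3(BJ)/def2-SVP, and the harmonic frequencies are computed there too; a gap is called only where it is larger than 1.0 kcal/mol; for the free energies every molecule counts as an ideal gas at 1 atm and 298.15 K.

In electronic energy one finds a barrier of 8.9 kcal/mol for the dimethoxymethyl member and of 10.6 kcal/mol for the cyclobutyl member; the dimethoxymethyl member's is the lower by 1.7 kcal/mol.

In free energy the barrier is 8.6 kcal/mol for the dimethoxymethyl member and 9.6 kcal/mol for the cyclobutyl member: the two lie 1.0 kcal/mol apart, too close to call.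

The change from electronic energy to free energy moves the dimethoxymethyl member's barrier by -0.3 kcal/mol and the cyclobutyl member's by -1.0 kcal/mol: the gap (the cyclobutyl member's barrier less the dimethoxymethyl member's) goes from +1.7 kcal/mol to +1.0 kcal/mol and so moves by 0.7 kcal/mol.

With 68 pairs of 48 reactions of this class counted, a gap moves by 0.6 kcal/mol in the median where a barrier moves by 1.1 kcal/mol (sizes alone), and by 1.1 kcal/mol or less in eight pairs of ten; of the 37 pairs whose gap is called in electronic energy, the order in free energy is the same in 30, the reverse in none and too close to call in 7; this pair is among those counted.

For a further pair of this class, the gap in free energy is usually found within 1.1 kcal/mol of the gap in electronic energy; a barrier by itself moves by 1.1 kcal/mol in the median, more than a gap (0.6 kcal/mol) but less than twice as far; what is counted is what the change of the kind of energy does to a pair's gap, not the error of the harmonic treatment.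

For this pair the gap's move is 0.7 kcal/mol: within the 1.1 kcal/mol that covers eight cases of ten; the pair's order, called in electronic energy, comes too close to call in free energy.

How often such an estimate holds was counted on some computed cases of the class; for further cases it may hold less often.

Outside that comparison, on the same geometries, the more reliable ωB97M-V/def2-TZVP gives electronic barriers of 19.9 kcal/mol for the dimethoxymethyl member and 21.3 kcal/mol for the cyclobutyl member.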